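`C[CH:2]=[C:6]=O.C[CH:9]=[C:5]=O`

Two bonds have to be made: C2-C5 forms and C6-C9 forms. No bond is broken outright. The two starting molecules are the same compound, `C[CH:2]=[C:6]=O` and `C[CH:9]=[C:5]=O`, each a methyl-bearing carbon joined by a double bond to a carbon that carries a double-bonded oxygen.

What do the new bonds build? C2 is already joined to C6, and C9 is already joined to C5, so the two new links close a ring. The product `C[C@H:2]1[C:6](=O)[C@H:9](C)[C:5]1=O` is a four-membered ring in which two carbonyl carbons alternate with two methyl-bearing carbons. In the drawn structures C2-C6 drops to a single bond, and C9-C5 drops to a single bond as well. Both carbon-oxygen double bonds are still drawn double in the product.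

Where do the geometries come from? The saddle point and the minima on both sides of it were optimised at B3LYP-D3(BJ)/def2-SVP in the gas phase. Every other level named below is a single point on those same structures.

How high is the barrier, and how does its value depend on the level that evaluates it? A convention is needed before any energy is given: what follows is electronic energy at B3LYP-D3(BJ)/def2-SVP in the gas phase wherever nothing else is named, with each barrier counted from the separated molecules.

What does the geometry's own level give for the climb? The calculation finds a barrier of 14.5 kcal/mol in electronic energy above the separated molecules at B3LYP-D3(BJ)/def2-SVP in the gas phase.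

What do the two other levels with small basis sets say, taken one after another? One single point yields a barrier of 13.3 kcal/mol in electronic energy above the separated molecules at B3LYP-D3(BJ)/6-31G(d)//B3LYP-D3(BJ)/def2-SVP in the gas phase. The next yields a barrier of 16.8 kcal/mol in electronic energy above the separated molecules at M06-2X/6-31G(d)//B3LYP-D3(BJ)/def2-SVP in the gas phase.

What comes out with the geometry's own basis set under another name? The result is a barrier of 11.6 kcal/mol in electronic energy above the separated molecules at PBE0-D3(BJ)/def2-SVP//B3LYP-D3(BJ)/def2-SVP in the gas phase.

And the two remaining levels? The computed values are a barrier of 18.2 kcal/mol in electronic energy above the separated molecules at ωB97M-V/def2-TZVP//B3LYP-D3(BJ)/def2-SVP in the gas phase and a barrier of 18.5 kcal/mol in electronic energy above the separated molecules at ωB97X-D/def2-TZVP//B3LYP-D3(BJ)/def2-SVP in the gas phase.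

How much energy does ring closure set free? At the geometry's own level the step has a -29.5 kcal/mol reaction energy in electronic energy between the separate, relaxed molecules of the two sides at B3LYP-D3(BJ)/def2-SVP in the gas phase. The single points give a -30.8 kcal/mol reaction energy in electronic energy between the separate, relaxed molecules of the two sides at B3LYP-D3(BJ)/6-31G(d)//B3LYP-D3(BJ)/def2-SVP in the gas phase, then a -32.6 kcal/mol reaction energy in electronic energy between the separate, relaxed molecules of the two sides at M06-2X/6-31G(d)//B3LYP-D3(BJ)/def2-SVP in the gas phase. Next comes a -37.2 kcal/mol reaction energy in electronic energy between the separate, relaxed molecules of the two sides at PBE0-D3(BJ)/def2-SVP//B3LYP-D3(BJ)/def2-SVP in the gas phase. The last two are a -29.2 kcal/mol reaction energy in electronic energy between the separate, relaxed molecules of the two sides at ωB97M-V/def2-TZVP//B3LYP-D3(BJ)/def2-SVP in the gas phase and a -29.1 kcal/mol reaction energy in electronic energy between the separate, relaxed molecules of the two sides at ωB97X-D/def2-TZVP//B3LYP-D3(BJ)/def2-SVP in the gas phase.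

Which way, and by how much, does each level differ in the barrier from the level of the geometry? The levels are taken in the same order. Set against B3LYP-D3(BJ)/def2-SVP, B3LYP-D3(BJ)/6-31G(d)//B3LYP-D3(BJ)/def2-SVP lowers the barrier, counted from the separated molecules, by 1.2 kcal/mol, both in electronic energy in the gas phase. Set against B3LYP-D3(BJ)/def2-SVP, M06-2X/6-31G(d)//B3LYP-D3(BJ)/def2-SVP raises the barrier, counted from the separated molecules, by 2.3 kcal/mol, both in electronic energy in the gas phase. Set against B3LYP-D3(BJ)/def2-SVP, PBE0-D3(BJ)/def2-SVP//B3LYP-D3(BJ)/def2-SVP lowers the barrier, counted from the separated molecules, by 2.9 kcal/mol, both in electronic energy in the gas phase. Set against B3LYP-D3(BJ)/def2-SVP, ωB97M-V/def2-TZVP//B3LYP-D3(BJ)/def2-SVP raises the barrier, counted from the separated molecules, by 3.7 kcal/mol, both in electronic energy in the gas phase. Set against B3LYP-D3(BJ)/def2-SVP, ωB97X-D/def2-TZVP//B3LYP-D3(BJ)/def2-SVP raises the barrier, counted from the separated molecules, by 4.0 kcal/mol, both in electronic energy in the gas phase.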